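A: Faced with `c1cc(/[N:3]=[CH:7]/c2n([C@@H]3O[C@H](CO)[C@@H](O)[C@H]3O)ccc2)ccc1F.[OH:1]C(=O)[C@@H]1CCC[N:2]1/[CH:5]=[CH:4]\C>>n1([C@H]2[C@@H]([C@@H]([C@H](O2)CO)O)O)c(ccc1)[C@H:7]([NH:3]c1ccc(F)cc1)[C@H:4](C)/[CH:5]=[N+:2]1\[C@@H](CCC1)C(=O)[O-:1]`, the forecaster pictured the acid on the proline ring as an internal general acid.

A: The step is an addition of a proline enamine to an imine.

B: What can be read off the drawing?

A: C7 carries the double bond to N3 and stands on the pyrrole ring. C5 and C4 are the double-bonded carbons on the proline nitrogen N2, and H1 sits on the acid oxygen O1. C7-C4 and N3-H1 form, and H1-O1 breaks. C5-C4 drops to a single bond, N2-C5 becomes double, and C7-N3 turns into a single bond.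

B: What cost did the forecaster see?

A: The forecaster reasoned that charge separation would be the main cost in the gas phase. It argued that nothing would stabilise the developing iminium and carboxylate pair except their proximity. It expected the barrier to come mainly from the electronic cost of bond formation and charge separation, because the entropy loss should be mostly paid before the count begins.

B: And the forming carbon-carbon bond?

A: The forecaster reasoned that the pyrrole ring would donate into C7 and make it a less eager electrophile. That donation should push the transition state somewhat later, and the forecaster expected a fairly short forming bond.

B: The proton?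

A: The forecaster judged that N3 would be much more basic than the carboxylate oxygen. It expected the proton to be well advanced toward N3 at the saddle and still shared.

B: How high is the step, then?

A: Behind both geometries and energies stands OrbMol v2 (a neural network potential). Numbers mean gas-phase free energy (low modes after Grimme, 1 atm and 298 K), measured from the complex of the two partners. The two sides of the step are set apart by a 2.5 kcal/mol reaction energy between the two end minima. The barrier is counted from a single arrangement and conformer of the partners, and a lower one may exist.

B: And the climb?

A: The computation gives a barrier that comes to 28.3 kcal/mol. The blind guess of 15.0 kcal/mol for the barrier came out 13.3 kcal/mol too low.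

B: How do C5-C4, N2-C5 and C7-N3 stand at the saddle point?

A: The Wiberg bond orders are those of GFN2-xTB. The saddle point shows a bond order of 1.42 for C5-C4 at the transition state, a bond order of 1.39 for N2-C5 and a bond order of 1.34 for C7-N3.

B: What about H1-O1?

A: The reactant has H1-O1 of length 0.98 Å at the path's reactant end. The optimised saddle point shows H1-O1 at 1.64 Å in the transition state and a bond order of 0.09 for H1-O1.

B: Now C7-C4.

A: The transition state carries a bond order of 0.30 for C7-C4 and a C7-C4 distance of 2.26 Å in the transition structure. The forecast of 2.05 Å for C7-C4 lay 0.21 Å too short. The product has C7-C4 measuring 1.57 Å at the end of the path.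

B: That leaves N3-H1.

A: In the computed transition state there is a bond order of 0.80 for N3-H1 at the transition state and an N3-H1 distance of 1.05 Å at the transition state. The guess of 1.25 Å for N3-H1 turned out 0.20 Å too long. The potential mimics ωB97M-V/def2-TZVPD. A shift fitted to DFT on steps of this kind lowered the energy of the saddle point by three tenths of a kcal/mol. The drawing leaves out a hydrogen bond from a hydroxyl hydrogen of the substrate to N3, present at the start. The drawing leaves out a hydrogen bond from a hydroxyl hydrogen of the substrate to O1, present at the end.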